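`CCC[C:6]1=[CH:9][CH2:8][C:7](=[O:4])[CH2:1]1>>CCC[C:6]([CH:9]=[CH2:8])=[CH2:1].[C-:7]#[O+:4]`

`Cl[C:6]1=[CH:9][CH2:8][C:7](=[O:4])[CH2:1]1>>[O+:4]#[C-:7].Cl[C:6]([CH:9]=[CH2:8])=[CH2:1]`

Taken from left to right as drawn, the one reaction is a cheletropic loss of carbon monoxide from a cyclic ketone to a diene and so is the other.

The single change between the two is the group on C6: a propyl group in the propyl member, a chlorine atom in the chloro member. The left-hand side of each reaction holds one molecule, a five-membered cyclic ketone. Its ring runs through C1, C6, C9, C8 and C7, with the carbonyl group at C7-O4 and a double bond at C9-C6. The right-hand side holds two molecules: carbon monoxide, made up of C7 and O4, and an open-chain diene with the atoms C1, C6, C9 and C8 in a row. The bonds C8-C7 and C1-C7 break, and the ring is gone. C9-C6 drops to a single bond, C6-C1 and C8-C9 rise to double bonds, and C7-O4 is a triple bond on the right-hand side. On both sides the changed group sits directly on C6, an atom whose bonds change, though C6 is an end of neither breaking bond.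

Gas phase and electronic energy are common to the four reaction energies; for both members the reaction energy is taken between the separate, relaxed molecules of the two sides, right-hand side less left-hand side; reaction energies are ranked with their signs, the more negative being the lower, and not ranked at 1.0 kcal/mol or less apart; structures are not part of the comparison: reactants and products are those optimised at B3LYP-D3(BJ)/def2-SVP for both levels.

At B3LYP-D3(BJ)/def2-SVP the propyl member shows a reaction energy of 30.3 kcal/mol, the chloro member one of 28.3 kcal/mol, so that the chloro member lies 2.0 kcal/mol lower.

Taken at ωB97M-V/def2-TZVP, the reaction energy is 25.7 kcal/mol in the propyl member's case and 24.0 kcal/mol in the chloro member's; the two differ by 1.7 kcal/mol, with the chloro member the lower.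

The chloro member's reaction energy less the propyl member's equals the energy of an exchange on paper, in which the chloro member's reaction runs forwards and the propyl member's backwards.

The shifts from B3LYP-D3(BJ)/def2-SVP to ωB97M-V/def2-TZVP are -4.6 kcal/mol (the propyl member) and -4.3 kcal/mol (the chloro member): the difference goes from -2.0 kcal/mol to -1.7 kcal/mol, a change of 0.3 kcal/mol.

Within the class (320 counted pairs from 264 reactions), a reaction energy shifts by 4.5 kcal/mol in the median, a difference by 0.5 kcal/mol (sizes only); eight in ten differences change by 1.1 kcal/mol at most; a lower member can be named at B3LYP-D3(BJ)/def2-SVP in 192 pairs: at ωB97M-V/def2-TZVP the same member is lower in 148, the other in none, and the call is too close in 44; this pair is part of that count.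

If a further pair from the class is to be judged, take the difference as it stands at B3LYP-D3(BJ)/def2-SVP and use that value at ωB97M-V/def2-TZVP: eight pairs out of ten stay within 1.1 kcal/mol; the ranking is kept in 148 of 192 ranked pairs; for a single reaction energy the median shift is 4.5 kcal/mol, two times the difference's 0.5 kcal/mol or more; the accuracy of either level is not what these counts test.

This pair: a change of 0.3 kcal/mol in the difference, within the 1.1 kcal/mol that covers eight pairs in ten; the ranking is the same both times: the chloro member lies lower at B3LYP-D3(BJ)/def2-SVP and at ωB97M-V/def2-TZVP.

How often such an estimate holds was counted on some computed cases of the class; for further cases it may hold less often.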